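In `[CH:3]#[N+:7][CH2-:5].COC(OC)[C:1]#[C:8]C>>COC(OC)[C:1]1=[C:8](C)[CH2:5][N:7]=[CH:3]1` the bonds that have to be made are C3-C1 and C5-C8, and no pair of atoms bonded on the left stands apart on the right. The step drawn here, read from left to right, is a 1,3-dipolar cycloaddition of a nitrile ylide to an alkyne. The ylide `[CH:3]#[N+:7][CH2-:5]` is a chain of three heavy atoms: C3 carries one hydrogen and is joined by a triple bond to N7, which bears the formal positive charge, and C5 is a methylene end that bears the formal negative charge. The alkyne `C[C:8]#[C:1]C(OC)OC` has its triple bond between C1 and C8; C1 carries a carbon with two methoxy groups and one hydrogen, and C8 carries a methyl group. The product `COC(OC)[C:1]1=[C:8](C)[CH2:5][N:7]=[CH:3]1` is a neutral molecule with a five-membered ring of C1, C8, C5, N7 and C3. In this ring, C1-C8 is a double bond, a second double bond joins N7 and C3, and C5 is a methylene group between C8 and N7. The carbon with the two methoxy groups stands on C1, next to C3, and the methyl group stands on C8, next to C5. Only the level of the energy changes: the geometries are those of B3LYP-D3(BJ)/def2-SVP; each reaction energy is taken between the separate, relaxed molecules of the two sides; the comparison is of electronic energies in the gas phase. From B3LYP/def2-SVP to B3LYP-D3(BJ)/def2-SVP this step's reaction energy goes from -86.1 kcal/mol to -93.6 kcal/mol: a shift of -7.5 kcal/mol. Among the 296 steps counted for this class, shifts run from -9.4 kcal/mol to -5.8 kcal/mol in eight cases of ten, with a median of -7.3 kcal/mol; this step, one of those counted, lies inside that span. For a further step in this class, the estimate of the reaction energy at B3LYP-D3(BJ)/def2-SVP is the value at B3LYP/def2-SVP less 7.3 kcal/mol; the margin is 2.1 kcal/mol, as far as that span reaches from the median; the margin is on the shift between the two levels alone, not on how accurate either level is. On this step: -86.1 kcal/mol less 7.3 kcal/mol gives -93.4 kcal/mol; the value computed at B3LYP-D3(BJ)/def2-SVP is -93.6 kcal/mol, 0.2 kcal/mol away, inside the margin.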